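`CO[c:3]1[cH:5][cH:4]oc(=O)[cH:2]1.CO[C:8]#[C:7]C`

Two rings differ in one group, the one on C3: methoxy in `CO[c:3]1[cH:5][cH:4]oc(=O)[cH:2]1`, trifluoromethyl in `O=c1o[cH:4][cH:5][c:3](C(F)(F)F)[cH:2]1`. Everything else on the ring is the same, and the partner is the same too, `CO[C:8]#[C:7]C`, with a methoxy group on C8 and a methyl group on C7. The methoxy member runs as `CO[c:3]1[cH:5][cH:4]oc(=O)[cH:2]1.CO[C:8]#[C:7]C>>CO[C:3]1=[CH:5][C@H:4]2OC(=O)[C@@H:2]1[C:8](OC)=[C:7]2C`, and the trifluoromethyl member is drawn with the same atoms doing the same job. Two bonds form, C2-C8 and C4-C7. Reading the product against the starting ring, C3-C5 rises to a double bond, C2-C3 and C5-C4 drop to single bonds, and C8-C7 ends as a double bond. C2 and C4 stay linked through the ring oxygen and the carbonyl carbon, so the product is bridged.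

Where does the changed group sit? C3 takes on no new bond itself. It is bonded directly to C2, one of the two ring atoms that picks up a new bond, and C5 stands between it and C4, the other one. A bench chemist swapping this group has a few questions. How high is the barrier with each group? What does the bond beside the group look like at the transition state? What about the bond at the other end? How evenly do the two bonds change?

Start with the energy. Unless something else is named, an energy here is an electronic energy at ωB97M-V/def2-TZVP on geometries from B3LYP-D3(BJ)/def2-SVP in the gas phase, and a barrier is counted from the separated molecules. For the swap on C3, going from the trifluoromethyl member to the methoxy member raises the barrier in electronic energy above the separated molecules at ωB97M-V/def2-TZVP//B3LYP-D3(BJ)/def2-SVP in the gas phase by 5.2 kcal/mol, from 21.8 kcal/mol to 27.0 kcal/mol.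

Now to the transition state of each member, bond by bond. The group stands on C3, right beside C2. The bond to look at next is C2-C8. C2-C8 at the transition state of the methoxy member, 2.41 Å, is longer than that bond at the transition state of the trifluoromethyl member, 2.24 Å. At the other end of the ring sits C4-C7, with C5 between it and the group. C4-C7 at the transition state of the methoxy member, 2.07 Å, is shorter than that bond at the transition state of the trifluoromethyl member, 2.28 Å. Each member can also be read on its own: C4-C7 at the transition state of the methoxy member, 2.07 Å, is shorter than C2-C8, 2.41 Å, and C4-C7 at the transition state of the trifluoromethyl member, 2.28 Å, is longer than C2-C8, 2.24 Å.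

A distance is one measure of a forming bond, and bond order is another. Bond orders are Wiberg bond orders in the IAO basis, at B3LYP-D3(BJ)/def2-SVP. How far have the two forming bonds come, taken as a pair? The mean share of their change in bond order that the two forming bonds have made at the transition state of the trifluoromethyl member, 30%, and that at the transition state of the methoxy member, 34%, are about the same. And bond by bond, within each member? At the transition state of the methoxy member, C4-C7 is further along than C2-C8, while at the transition state of the trifluoromethyl member, C2-C8 and C4-C7 are about equally far along. How evenly do the two bonds change? The synchronicity at the transition state of the trifluoromethyl member, 1.00, is larger than that at the transition state of the methoxy member, 0.74. As for the place of the saddle point on the path, the transition state is early in both members.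

Where does the step end? The reaction energy in electronic energy between the separate, relaxed molecules of the two sides at ωB97M-V/def2-TZVP//B3LYP-D3(BJ)/def2-SVP in the gas phase for the methoxy member, -42.5 kcal/mol, is higher than that for the trifluoromethyl member, -48.3 kcal/mol. Now the barriers once again: the barrier in electronic energy above the separated molecules at B3LYP-D3(BJ)/def2-SVP in the gas phase for the methoxy member, 22.2 kcal/mol, is higher than that for the trifluoromethyl member, 17.9 kcal/mol.

Does the barrier go along with the C4-C7 distance at the transition state in this pair?

In this pair the lower barrier in electronic energy above the separated molecules at ωB97M-V/def2-TZVP//B3LYP-D3(BJ)/def2-SVP in the gas phase goes with the longer C4-C7 distance at the transition state.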